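In `CC(=O)N(C)[C:10]1=[C:7](C(F)(F)F)[O:6][C:3](=[O:8])[C:2]1=[O:5]>>CC(=O)N(C)[C:10]([C:7](C(F)(F)F)=[O:6])=[C:2]=[O:5].[C-:3]#[O+:8]` the bonds that have to be broken are O6-C3 and C3-C2, and the bonds that have to be made are extra bonds between atoms already joined. The step drawn here, read from left to right, is a loss of carbon monoxide from a furan-2,3-dione to an alpha-oxoketene. The reactant `CC(=O)N(C)[C:10]1=[C:7](C(F)(F)F)[O:6][C:3](=[O:8])[C:2]1=[O:5]` has a five-membered ring of four carbons and one oxygen: C10, C7, O6, C3 and C2 in sequence around the ring, with C2 bonded to C10 to close it. C10 and C7 share the carbon-carbon double bond of the ring. C10 bears a nitrogen, and that nitrogen carries a methyl group and an acetyl group. C7 bears the trifluoromethyl group and the ring oxygen O6. C3 and C2 are adjacent carbonyl carbons, with O8 on C3 and O5 on C2, and O6 links C7 to C3. Both bonds that break end at C3. C3 departs with O8 as `[C-:3]#[O+:8]`, and the double bond C3-O8 of the ring becomes the triple bond of that small molecule. What remains is the open chain `CC(=O)N(C)[C:10](=[C:2]=[O:5])[C:7](=[O:6])C(F)(F)F`, with the ring gone. In it O6-C7 rises to a double bond, and C7 is now a ketone carbon bearing the trifluoromethyl group. C10-C7 drops to a single bond. C2-C10 rises to a double bond, and C2 now has double bonds to both C10 and O5. The nitrogen on C10 keeps its methyl and acetyl groups as drawn. Geometries from B3LYP-D3(BJ)/def2-SVP; on them electronic energies in the gas phase, barriers from the reactant at its lowest located minimum. From B3LYP-D3(BJ)/def2-SVP to B3LYP-D3(BJ)/def2-TZVP this step's barrier goes from 26.8 kcal/mol to 23.1 kcal/mol: by -3.7 kcal/mol. Among the 219 steps of its class computed alike the median move is -3.4 kcal/mol; between -4.3 kcal/mol and -2.9 kcal/mol lie eight of ten: this step lies inside that span. A next step of this class computed alike: its barrier at B3LYP-D3(BJ)/def2-SVP plus the class's median, give or take 0.9 kcal/mol, is what to expect at B3LYP-D3(BJ)/def2-TZVP: it held in eight of ten or more of these steps. For this step the sum is 23.4 kcal/mol and the barrier at B3LYP-D3(BJ)/def2-TZVP 23.1 kcal/mol: 0.3 kcal/mol apart, within the allowance.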